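Notes to self on this step, read off the drawings before any number. The reaction is `C[CH:8]=[O:5].C[NH:4][CH2:3]C>>C[C@H:8]([O:5][CH2:3]C)[NH:4]C`. One reactant is the aldehyde `C[CH:8]=[O:5]`: C8 carries a methyl group and a hydrogen and is double-bonded to O5. The other reactant is the amine `C[CH2:3][NH:4]C`: N4 carries a hydrogen, a methyl group and an ethyl group, and C3 is the methylene carbon of that ethyl group. The product `C[CH2:3][O:5][C@@H:8](C)[NH:4]C` is one molecule. In it C8 holds both N4 and O5, and the ethyl group sits on O5.

Bookkeeping of the bonds. N4-C8 forms. C3-O5 forms. C3-N4 breaks. C8-O5 drops to a single bond. The hydrogen on N4 stays where it is drawn. The four reacting atoms N4, C8, O5 and C3 make a ring of four atoms at the transition state.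

What would one guess from the structures alone? The forecaster reasoned that the attack of the nitrogen on the carbonyl carbon should be the willing part of the change. It reasoned that the handing over of the ethyl carbon should be the reluctant part, because the oxygen would have to reach that carbon from the same side as the departing nitrogen. The forecaster expected the new bond from nitrogen to the carbonyl carbon to be close to made at the saddle point, while it expected the old bond from nitrogen to the ethyl carbon to be stretched yet still partly held. The forecaster argued that the bent displacement, the giving up of the carbonyl pi bond and a nitrogen that should leave a saturated carbon poorly would make the climb a demanding one.

Now the geometry at the saddle point. The calculation gives lengths of 1.50 Å for N4-C8 and 2.20 Å for C3-O5 and 2.16 Å for C3-N4 at the transition state. On the forming bond to nitrogen: the forecast of 1.75 Å for N4-C8 came out 0.25 Å too long. On the breaking bond: the forecast of 2.05 Å for C3-N4 came out 0.11 Å too short, which counts as a hit.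

How far has each bond come? A word on the measure is needed here: the bond orders are of Wiberg's kind, in the IAO basis and the charges are IAO charges, at B3LYP-D3(BJ)/def2-SVP on the data set's geometries. For the two bonds at nitrogen the calculation finds that N4-C8 stands at 88% of its change in bond order at the transition state, and C3-N4 stands at 60% of its change in bond order. For the bond to oxygen it finds that C3-O5 stands at 40% of its change in bond order. In bond orders themselves, the bond order of C3-O5 at the transition state, 0.39, is smaller than that of N4-C8, 0.89. The carbonyl bond is worth a look too, and the calculation gives it a bond order of 1.14 for C8-O5 at the transition state. On the comparison the forecaster committed to: the blind forecast that N4-C8 would be further along than C3-N4 at the transition state holds: at the transition state, N4-C8 is further along than C3-N4. Where does the negative charge sit in the ring? The calculation puts -0.63 e on O5 at the transition state and -0.28 e on N4. As to the position of the whole picture between the two sides, the saddle point is late.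

Only now the energies, and the convention comes with them: barriers are counted from the separate reactants, each as the data set optimised it on its own; unless something else is named they are given in electronic energy, in the gas phase, at B3LYP-D3/TZVP. The energies are the RGD1 data set's own, at B3LYP-D3/TZVP; the set assigned the saddle point to this reaction with a trained classifier and reports no path followed from it at a DFT level; bond orders and charges are ours, at B3LYP-D3(BJ)/def2-SVP on the data set's geometries. For the forward direction the calculation gives a barrier of 59.8 kcal/mol in electronic energy at B3LYP-D3/TZVP in the gas phase (above the separate reactants, each as the data set optimised it on its own). On the height: the blind forecast of 58.0 kcal/mol for the barrier in electronic energy at B3LYP-D3/TZVP in the gas phase (above the separate reactants, each as the data set optimised it on its own) came out 1.8 kcal/mol too low, which counts as a hit. Comparing the two sides, the calculation gives a reaction energy of -8.1 kcal/mol in electronic energy at B3LYP-D3/TZVP in the gas phase (between the molecules of the two sides, each as the data set optimised it on its own). For the way back it gives a reverse barrier of 67.9 kcal/mol in electronic energy at B3LYP-D3/TZVP in the gas phase (above the product as the data set optimised it on its own).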